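The methoxymethyl member: `CC[C:5]#[N+:2][CH2-:9].COC[N:6]=[CH2:8]>>CC[C:5]1=[N:2][CH2:9][N:6](COC)[CH2:8]1`

The cyclopropyl member: `CC[C:5]#[N+:2][CH2-:9].C1CC1[N:6]=[CH2:8]>>CC[C:5]1=[N:2][CH2:9][N:6](C2CC2)[CH2:8]1`

The two reactions shown share their class: either one, taken from left to right as drawn, is a 1,3-dipolar cycloaddition of a nitrile ylide to an imine.

The single change: the group on N6 is methoxymethyl in the methoxymethyl member and cyclopropyl in the cyclopropyl member. Left-hand side of each reaction: two molecules. One is the nitrile ylide, the same in both members, with an ethyl group on C5, a formal positive charge on N2 and a formal negative charge on the methylene carbon C9. The other is the imine, with a double bond between the methylene carbon C8 and N6. Right-hand side: one neutral molecule, built on a five-membered ring. Its ring atoms, in order, are C5, N2, C9, N6, C8. Two bonds are new in both members: C5-C8 and C9-N6. No bond is gone outright: C8-N6 drops to a single bond, the ylide's triple bond stands as a double bond in the ring, and the formal charges are gone. Where the changed group sits: on the left, directly on N6, an atom whose bonds change. On the right, still directly on N6, now a ring nitrogen, with the group outside the ring. In the methoxymethyl member it is attached through its methylene carbon, which also carries the oxygen; in the cyclopropyl member, through a carbon of its own ring.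

One definition serves both members: right-hand side less left-hand side, taken between the separate, relaxed molecules of the two sides; lower means more negative or less positive, and a lower member is named only where the two differ by more than 1.0 kcal/mol; structures are not part of the comparison: reactants and products are the gas-phase ones in both media; only the medium changes; the reaction energies stay electronic and at B3LYP-D3(BJ)/def2-SVP.

The reaction energies in the gas phase are -66.2 kcal/mol (the methoxymethyl member) and -63.7 kcal/mol (the cyclopropyl member); the methoxymethyl member's reaction energy is the lower of the two, by 2.5 kcal/mol.

In a conductor-like polarizable continuum model of toluene the reaction energy of the methoxymethyl member is -65.5 kcal/mol and that of the cyclopropyl member -62.8 kcal/mol, so that the methoxymethyl member lies 2.7 kcal/mol lower.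

The difference, the cyclopropyl member's reaction energy less the methoxymethyl member's, is what a formal exchange would cost or give: the cyclopropyl member's reaction forwards together with the methoxymethyl member's backwards.

As the medium changes, the methoxymethyl member's reaction energy shifts by +0.7 kcal/mol, the cyclopropyl member's by +0.9 kcal/mol: the difference goes from +2.5 kcal/mol to +2.7 kcal/mol, a change of 0.2 kcal/mol.

For this class the count runs over 41 pairs, which draw on 41 reactions: 0.2 kcal/mol is the median size of a difference's change, 0.9 kcal/mol that of a reaction energy's shift; in eight pairs out of ten the change is 0.3 kcal/mol or less; for the 35 pairs that can be ranked in the gas phase, the ranking in the conductor-like model of toluene is the same in 35, reversed in none and too close to call in none; this pair is one of the pairs counted for the class.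

For one more pair from the class, the difference in the conductor-like model of toluene can be put equal to the one in the gas phase, a rule that is off by 0.3 kcal/mol or less eight times out of ten; of the 35 ranked pairs the ranking survives in 35; a difference changes by 0.2 kcal/mol in the median, a reaction energy on its own shifts by 0.9 kcal/mol: at least twice as much; the counts compare one setting with the other and give no verdict on the continuum model.

The rule, applied to this pair, misses by 0.2 kcal/mol, within the 0.3 kcal/mol allowed; the ranking is the same both times: the methoxymethyl member lies lower in the gas phase and in the conductor-like model of toluene.

How often such an estimate holds was counted on some computed cases of the class; for further cases it may hold less often.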